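`CC[C:2]#[N+:7][O-:8].O=C1C=CC(=O)[CH:9]=[C:1]1Br`

Two bonds form here, C2-C1 and O8-C9, and no bond breaks; C2-N7 drops to a double bond, and C1-C9 drops to a single bond. The whole change is written `CC[C:2]#[N+:7][O-:8].O=C1C=CC(=O)[CH:9]=[C:1]1Br>>CC[C:2]1=[N:7][O:8][C@@H:9]2C(=O)C=CC(=O)[C@:1]12Br`.

One reactant, `CC[C:2]#[N+:7][O-:8]`, is a three-atom unit: C2 is triply bonded to N7, and N7 is singly bonded to O8. N7 carries a formal positive charge and O8 a formal negative charge. An ethyl group stands on C2, and this molecule has no other substituent.

The other reactant, `O=C1C=CC(=O)[C:1](Br)=[CH:9]1`, is a bromobenzoquinone. Its ring has six carbon atoms, with two carbonyl groups opposite each other and a carbon-carbon double bond on each side between them. The double bond that reacts joins C1 and C9. C1 carries the bromine atom and C9 a hydrogen atom, and each of these two atoms has a carbonyl carbon as its other ring neighbour. The second ring double bond stands between two carbons that each bear a hydrogen atom, and it is unchanged in the drawn product. The carbon end of the three-atom unit, C2, goes to the bromine-bearing C1, and its oxygen end, O8, goes to the hydrogen-bearing C9.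

The product, `CC[C:2]1=[N:7][O:8][C@@H:9]2C(=O)C=CC(=O)[C@:1]12Br`, holds two rings that share one bond. The new ring has five atoms, and the old ring keeps its six. The new ring runs through C2, N7, O8, C9 and C1, and back to C2. The ethyl group stays on C2. The bromine atom stays on C1, which is now bonded to C2, C9, a carbonyl carbon and bromine. C9 keeps its hydrogen atom and now bears O8. Both carbonyl groups remain in the six-membered ring, and the formal charges on N7 and O8 are absent from the drawn product. C1 and C9 are drawn as stereocentres.

For this reaction's class there is a card, counted over 54 reactions that we computed ourselves; as drawn, each is a 1,3-dipolar cycloaddition of a nitrile oxide to an alkene, and each has a path that joins its two ends; all of them pair a nitrile oxide with a doubly activated cyclic alkene; the same holds of this reaction, which is not one of them. Energies are electronic energies at ωB97M-V/def2-TZVP//B3LYP-D3(BJ)/def2-SVP in the gas phase; a barrier counts from the separated molecules. On the card the middle eight tenths of the barriers run from 5.1 kcal/mol to 12.6 kcal/mol, around a median of 7.4 kcal/mol: that median is the estimate for this reaction. How far such an estimate carries, the members show: left out in turn and given the median of the others, they are missed by 2.3 kcal/mol on the mean; for 56% of them the estimate lies within two kcal/mol. For this reaction the calculation gives a barrier of 8.6 kcal/mol. That lies inside the span of the card's middle eight tenths. At 1.2 kcal/mol too low, the estimate's miss is smaller than the card's mean error of 2.3 kcal/mol. At the saddle point, C2-C1 measures 2.11 Å to 2.24 Å in eight of ten of the card's reactions; the estimate, their median, is 2.16 Å, the calculated length 2.14 Å, 0.02 Å apart; O8-C9 measures 2.20 Å to 2.38 Å in eight of ten of the card's reactions; the estimate, their median, is 2.29 Å, the calculated length 2.14 Å, 0.15 Å apart. In the calculation the two forming bonds are equally long to within 0.03 Å; the estimate makes O8-C9 the longer. By how far its bonds have changed, this is an early transition state.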